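Start with the alkyne as drawn. In `[CH:3]#[C:4]C(C)(C)c1c(F)c(F)c(F)c(F)c1F` the terminal carbon C3 carries one hydrogen, and the internal carbon C4 is bonded to a quaternary carbon. That carbon holds two methyl groups and a pentafluorophenyl ring. The partner is `C[S:5][OH:8]`: sulfur S5 carries a methyl group and the oxygen O8, and O8 carries the hydrogen H8. The whole change is drawn in `CC(C)(c1c(F)c(F)c(F)c(F)c1F)[C:4]#[CH:3].C[S:5][OH:8]>>CC(C)(c1c(F)c(F)c(F)c(F)c1F)/[CH:4]=[CH:3]/[S@:5](C)=[O:8]`. Three bonds are marked: C3-S5 forms, C4-H8 forms and O8-H8 breaks, all in the same step. Hydrogen H8 ends up on C4, sulfur ends up on C3, and O8 stays on sulfur as a doubly bonded oxygen. The triple bond between C3 and C4 is drawn as a double bond in the product, `C[S@](=O)/C=C/C(C)(C)c1c(F)c(F)c(F)c(F)c1F`. The reacting atoms carry the same labels in all four members.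

What differs from member to member is one group on the quaternary carbon. That group touches none of the reacting atoms, and the quaternary carbon stands between it and C4. The two methyl groups stay in every member. In the pentafluorophenyl member the group is the ring already seen, joined through a ring carbon. The ethyl member, `C#CC(C)(C)CC`, and the propyl member, `C#CC(C)(C)CCC`, have plain carbon chains, and these two differ by one methylene unit. The nitro member, `C#CC(C)(C)[N+](=O)[O-]`, joins its group through nitrogen, which bears a formal positive charge, with a formal negative charge on one of its two oxygens. The drawings give three kinds of group: a fluorinated ring, two alkyl chains and a nitrogen group.

From the structures alone, the forecaster reasoned that sulfur would act as the nucleophilic end at C3 and that C4 would carry some excess negative charge at the transition state. It reasoned that the ranking would depend on how each group would handle that charge and how much it could touch the incoming reagent. The forecaster expected that the nitro group would pull density away from the alkyne and ease the charge at C4, and that this member would have the lowest barrier. It judged that the pentafluorophenyl group would pull less sharply and would offer a large polarizable surface to the reagent, and that this member should come second. The forecaster thought that the ethyl and propyl groups would donate weakly and would sit above both of those members. It argued that the propyl chain could reach slightly more of the reagent, and that propyl should end up marginally below ethyl.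

Now the computed energies. What follows is electronic energy at ωB97M-V/def2-TZVP on geometries from B3LYP-D3(BJ)/def2-SVP in the gas phase wherever nothing else is named, with each barrier counted from the separated molecules. The blind forecast that the barriers would rise in the order the nitro member, the pentafluorophenyl member, the propyl member and the ethyl member holds as far as the calculation tells them apart: in rising order of the barrier in electronic energy above the separated molecules at ωB97M-V/def2-TZVP//B3LYP-D3(BJ)/def2-SVP in the gas phase: the nitro member, 10.6 kcal/mol; the pentafluorophenyl member, 13.1 kcal/mol; the ethyl member, 15.3 kcal/mol, and the propyl member, 15.3 kcal/mol, about the same. Across the four members the calculation puts a range of 4.7 kcal/mol between the lowest and the highest value of the barrier in electronic energy above the separated molecules at ωB97M-V/def2-TZVP//B3LYP-D3(BJ)/def2-SVP in the gas phase in the series.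

Now the reaction energies. In rising order of the reaction energy in electronic energy between the separate, relaxed molecules of the two sides at ωB97M-V/def2-TZVP//B3LYP-D3(BJ)/def2-SVP in the gas phase: the nitro member, -33.9 kcal/mol; the pentafluorophenyl member, -32.2 kcal/mol; the propyl member, -30.9 kcal/mol, and the ethyl member, -30.8 kcal/mol, about the same. Does the reaction energy go along with the barrier here? Among the four members, in every pair that differs in both, the lower barrier in electronic energy above the separated molecules at ωB97M-V/def2-TZVP//B3LYP-D3(BJ)/def2-SVP in the gas phase goes with the lower reaction energy between the separate, relaxed molecules of the two sides. The transition states come next.

The bond orders are of Wiberg's kind, in the IAO basis, at B3LYP-D3(BJ)/def2-SVP. Begin at the carbon that receives the hydrogen: in rising order of the length of C4-H8 at the transition state: the propyl member, 1.43 Å, and the ethyl member, 1.44 Å, and the pentafluorophenyl member, 1.45 Å, about the same; the nitro member, 1.56 Å. At the oxygen end, in rising order of the length of O8-H8 at the transition state: the nitro member, 1.09 Å; the pentafluorophenyl member, 1.15 Å, and the ethyl member, 1.17 Å, and the propyl member, 1.17 Å, about the same. For the sulfur end, the optimised structures have C3-S5 at 2.34 Å at the transition state of the pentafluorophenyl member and C3-S5 at 2.36 Å at the transition state of the ethyl member. Beside these stand C3-S5 at 2.36 Å at the transition state of the propyl member and C3-S5 at 2.32 Å at the transition state of the nitro member.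

How evenly do the three bonds change across the series? In rising order of the synchronicity at the transition state: the nitro member, 0.82; the pentafluorophenyl member, 0.91, and the ethyl member, 0.94, and the propyl member, 0.95, about the same. Averaged progress comes next. The three forming and breaking bonds have made 40% of their change in bond order on average at the transition state of the pentafluorophenyl member, and the three forming and breaking bonds have made 41% of their change in bond order on average at the transition state of the ethyl member. Of the other two, the three forming and breaking bonds have made 41% of their change in bond order on average at the transition state of the propyl member, and the three forming and breaking bonds have made 35% of their change in bond order on average at the transition state of the nitro member. Placing them on the path, the transition state of the pentafluorophenyl member is central, the transition state of the ethyl member is central, and the transition state of the propyl member is central. The transition state of the nitro member is early.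

Now the two bonds at H8: O8-H8 and C4-H8 are about equally far along at the transition state of the pentafluorophenyl member, O8-H8 and C4-H8 are about equally far along at the transition state of the ethyl member, and at the transition state of the propyl member, O8-H8 and C4-H8 are about equally far along. O8-H8 and C4-H8 are about equally far along at the transition state of the nitro member. Sulfur comes into the comparison for the nitro member. At the transition state of the nitro member, C4-H8 is less advanced than C3-S5, and at the transition state of the nitro member, O8-H8 is less advanced than C3-S5.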